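I start from the drawing, `CC(C)/[CH:9]=[S+:4]/[O-:5].CC(C)O[CH:6]=[CH2:8]>>CC(C)O[C@H:6]1[O:5][S:4][C@H:9](C(C)C)[CH2:8]1`: the bonds to make are C9-C8 and O5-C6. Nothing has to be broken outright. C9-S4 drops to a single bond. C8-C6 drops to a single bond. Now I read the ends. C9 carries the isopropyl group and is joined to S4, and S4 carries O5. C6 carries the isopropoxy group, and C8 is the methylene end. So C8 goes to C9 and C6 goes to O5, and a ring of five atoms closes: C6, O5, S4, C9, C8.

The step drawn here, read from left to right, is a 1,3-dipolar cycloaddition of a sulfine (a thiocarbonyl oxide) to an alkene.

The saddle point I take up is the exo one, with the reacting atoms in a ring of five. That is one structure. I ask what its barrier is. How high is it? Does that number stay put when the level of theory changes and the geometry is held? Where does the step end?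

I pin down the terms now: barriers are counted from the separated molecules; unless something else is named they are given in electronic energy, in the gas phase, at ωB97M-V/def2-TZVP//B3LYP-D3(BJ)/def2-SVP. For the exo saddle point, the calculation gives a barrier in electronic energy above the separated molecules at ωB97M-V/def2-TZVP//B3LYP-D3(BJ)/def2-SVP in the gas phase that comes to 14.1 kcal/mol. That number is my anchor.

Now I hold the structures still and change the method applied to them. I line the four numbers up. With the saddle point and the minima on both sides kept as optimised at B3LYP-D3(BJ)/def2-SVP, the barrier in electronic energy above the separated molecules in the gas phase comes to 2.7 kcal/mol at B3LYP-D3(BJ)/def2-SVP, 11.8 kcal/mol at B3LYP/6-31G(d), 3.6 kcal/mol at B3LYP-D3(BJ)/6-31G(d) and 14.1 kcal/mol at ωB97M-V/def2-TZVP. Four numbers, one saddle point. I take the level of the geometry itself as my base and step away from it one move at a time. Going from B3LYP-D3(BJ)/def2-SVP to B3LYP/6-31G(d)//B3LYP-D3(BJ)/def2-SVP, in electronic energy in the gas phase, raises the barrier, counted from the separated molecules, by 9.1 kcal/mol. I go back to the base and take the other route. Going from B3LYP-D3(BJ)/def2-SVP to B3LYP-D3(BJ)/6-31G(d)//B3LYP-D3(BJ)/def2-SVP, in electronic energy in the gas phase, moves the barrier, counted from the separated molecules, by 0.9 kcal/mol, which counts as about the same.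

That finishes the levels. I turn to the other end of the path, the closed ring.

The path closes with a -40.7 kcal/mol reaction energy in electronic energy between the minima at the two ends of the path at B3LYP-D3(BJ)/def2-SVP in the gas phase. The step delivers a -34.5 kcal/mol reaction energy in electronic energy between the minima at the two ends of the path at ωB97M-V/def2-TZVP//B3LYP-D3(BJ)/def2-SVP in the gas phase.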